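We put the step on the board: `CN1C[C@H]2C[C@@H]1CN2c1cc[c:2]([Br:4])nc1.[Cu:3]<-1([N:1]2C(=O)CCC2)<-[n]2c(cccc2)-c2[n]1cccc2>>[Cu:3]<-1([Br:4])([c:2]2ncc(N3[C@H]4CN([C@H](C4)C3)C)cc2)([N:1]2C(CCC2)=O)<-[n]2ccccc2-c2[n]1cccc2`. We begin at the methyl group on one nitrogen of the bridged bicyclic diamine, pass through the cage to its other nitrogen, and step from there onto the pyridine ring. We follow that ring round to C2, the carbon para to the amino group, which carries Br4 and sits beside the ring nitrogen. From C2 we cross to the second drawn molecule and arrive at Cu3. The ligands on Cu3 at the start include bipyridine and a deprotonated pyrrolidinone. In the drawing an arrow marks a bond for which the ligand gives both electrons. A neural network potential named OrbMol v2 gave both geometries and energies. At the start the two drawn molecules form one complex. The aryl halide is not yet bound to Cu3 at the start, and its approach is part of the climb. All three points were computed with paired spins, as a singlet. As the drawing has it, Cu3-C2 and Cu3-Br4 form, and C2-Br4 breaks. What happens here is the cleavage of an aryl-halogen bond at a neutral copper complex, an oxidative addition. How tall a climb does this drawing promise, and where does its end sit?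

The forecaster saw the structures, the type of step, the method and a remark on the start, and no number. The forecaster took Cu3 for an electron-rich, low-valent centre, with the anionic amide nitrogen N1 donating strongly and pushing up the filled metal orbitals until the metal was nucleophilic enough to attack. It still judged that this metal resisted giving up further electrons, and it therefore treated the step as costly. On the aryl partner it weighed the ring nitrogen beside C2, which lowered the carbon-bromine antibonding orbital and helped the growing metal-aryl bond, against the para amino group, which pushed density into the ring and took back much of that gain. It gave the ring nitrogen a slim edge. It read the start as a snug encounter minimum, which meant the climb also paid for losing that contact and for bending the metal geometry, with no surrounding medium to ease a polarised saddle. The product gained strong bonds to carbon and bromine but was crowded, and the forecaster left it uphill. The forecaster reasoned that an uphill step pointed to a late saddle, with the metal-carbon bond almost formed and the carbon-bromine bond stretched part of the way.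

Now we turn to the calculated surface. OrbMol v2 imitates ωB97M-V/def2-TZVPD; a small network taught at that level on like steps corrected the electronic energies. Zero-point energy is left out of the electronic energies. The measure is gas-phase electronic energy, from the starting minimum, where nothing else is named. The climb comes to an activation barrier of 27.9 kcal/mol in electronic energy. A single arrangement and conformer of the partners was followed, and a lower one may exist. The forecast of 27.0 kcal/mol for the barrier in electronic energy came out 0.9 kcal/mol too low. The step ends 21.1 kcal/mol above its start in electronic energy. For the end minus the start in electronic energy the guess came to 12.0 kcal/mol, 9.1 kcal/mol too low. We also read off a barrier that comes to 6.8 kcal/mol in electronic energy for the way back. Beside these numbers we write a barrier of 26.4 kcal/mol in free energy (298 K, one atmosphere, Grimme's treatment of low modes). The correction enters the electronic energy only, and the thermal terms are the potential's own. In free energy at 298 K the end lies at 18.1 kcal/mol against the start. This is a single step of the cycle, from a complex taken as formed.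

Where does the breaking bond stand along the path? C2-Br4 moves from 1.91 Å at the start to 2.29 Å in the transition structure and to 2.97 Å at the end. The guess for C2-Br4 at the saddle point, 2.22 Å, came out 0.07 Å too short. How far along is the new bond to carbon? Cu3-C2 goes from 2.01 Å in the transition state to 1.89 Å at the end. The guess for Cu3-C2 in the transition structure, 2.00 Å, proved 0.01 Å too short. We finish with the atoms gathered around Cu3. Cu3-Br4 passes from 2.37 Å at the saddle point to 2.33 Å at the end. At the saddle point Cu3-N1 is 1.97 Å, at the end 1.89 Å. At the saddle point the angle C2-Cu3-Br4 is 62°, at the end 89°. The angle N1-Cu3-C2 runs from 92° in the transition structure to 80° at the end. One nitrogen of the chelating ligand is held only loosely by copper once this step has ended.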